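The forecaster could see the drawn structures, the list of bonds that change and the method to be used; it could see no number from the calculation. The reactant is `C[C@H:2]1[NH:6][C@H:3]1C=O`, a three-membered ring made of C2, C3 and N6. C2 carries a methyl group, and C3 carries an aldehyde group and the hydrogen H3. The product is `C[CH2:2][NH:6][C+:3]=C[O-]`, an open chain drawn with a positive formal charge on C3 and a negative one on the oxygen. Between the two drawings C2-C3 breaks, C3-H3 breaks and C2-H3 forms, so the ring carbon-carbon bond is given up while the hydrogen changes from one ring carbon to its neighbour. The three reacting atoms C2, C3 and H3 form a three-membered ring at the transition state.

The forecaster reasoned that a neutral reactant would give a charge-separated product with nothing around it to steady the charges. It thought the nitrogen lone pair and the enolate end would help somewhat, but it expected the product to lie above the reactant all the same. From that the forecaster concluded that the transition state should be late. The forecaster pictured an awkward geometry, because the hydrogen would want to bridge a short carbon-carbon bond while the ring opening would demand a stretched one. It thought the methyl group and the aldehyde would ease matters slightly, but it expected the cost of separating charge to remain. On the barrier, the forecaster expected a high one. The forecaster expected C2-C3 to be strongly stretched at the transition state, and it expected C2-H3 to be substantially formed there.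

The energies at B97-D3/def2-mSVP are electronic energies in the gas phase, each side as the set optimised it: the energies and the saddle point come from the data set of Grambow, Pattanaik and Green, which checked that the motion of the imaginary mode fits the bonds that change and reports no path followed down from the saddle point. Ours, at B3LYP-D3(BJ)/def2-SVP on the set's geometries, are the bond orders (Wiberg, IAO basis), the IAO charges and any energy named at that level.

In the reactant the calculation gives C2-C3 at 1.51 Å in the reactant and C3-H3 at 1.09 Å. The saddle point shows 1.21 Å for C2-H3 and 1.50 Å for C3-H3 and 1.82 Å for C2-C3 at the transition state. For the two bonds to the hydrogen, C2-H3 at the transition state, 1.21 Å, is shorter than C3-H3, 1.50 Å. The bond orders at the same geometry include a bond order of 0.61 for C2-H3 at the transition state, and for the two breaking bonds the bond order of C3-H3 at the transition state, 0.25, is smaller than that of C2-C3, 0.41. The nitrogen side of C3 shows a bond order of 1.09 for N6-C3 at the transition state. On how far the changes have come: on average the three forming and breaking bonds stand at 66% of their change in bond order. The vibration that marks the saddle point is a single imaginary frequency of 692i cm-1.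

Now the energies. The calculation gives a barrier above the reactant that comes to 64.8 kcal/mol. For the step as a whole it gives a reaction energy that comes to 17.8 kcal/mol. The way back has a reverse barrier above the product that comes to 47.0 kcal/mol.

That leaves the verdicts, item by item. On the position of the transition state: the blind forecast that the transition state would be late holds: this is a late transition state. On the new bond to hydrogen: the blind forecast of 1.35 Å for C2-H3 at the transition state is 0.14 Å longer than the calculated value and counts as a hit. On the ring bond: the forecast of 2.10 Å for C2-C3 is 0.28 Å longer than the calculated value. On the height of the climb: the blind forecast of 58.0 kcal/mol for the barrier lies 6.8 kcal/mol under the calculated value.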